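`C[C:8]1=[C:6](c2ccc(F)cc2)[CH2:4][O:7][S@:5](=O)[CH2:9]1`

How does this ring give up sulfur dioxide, and how high is the climb on the way?

Let us begin with the ring of atoms in which the bonds change. Walk round it from C4: C4 is joined to O7, O7 to S5, S5 to C9, C9 to C8, C8 to C6, and C6 is joined back to C4. That gives a ring of six atoms.

Here is the whole change as drawn: `C[C:8]1=[C:6](c2ccc(F)cc2)[CH2:4][O:7][S@:5](=O)[CH2:9]1>>C[C:8]([C:6](c1ccc(F)cc1)=[CH2:4])=[CH2:9].O=[S:5]=[O:7]`. As drawn, from left to right, this step is a retro-hetero-Diels-Alder loss of sulfur dioxide from a sultine to a diene.

Now read the reactant slowly. S5 carries a second oxygen outside the ring, besides O7. C8 bears the methyl group, C6 bears the fluorophenyl group, and C8 and C6 share the ring's double bond. C4 and C9 are the two methylene ends, one tied to O7 and the other to S5.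

Next, compare the two sides of the arrow. Two bonds break: C9-S5 and C4-O7. O7-S5 rises to a double bond, so S5 leaves with its two oxygens as sulfur dioxide. On the carbon side, C8-C6 drops to a single bond, while C9-C8 and C6-C4 each rise to a double bond, and the four carbons C9, C8, C6 and C4 stand as the diene.

What the drawing leaves open is where the transition state lies, how high it stands, and how the two breaking bonds move relative to each other. To follow the path we need two conventions. Barriers are counted from the minimum at the reactant end of the path; unless something else is named they are given in electronic energy, in the gas phase, at B3LYP-D3(BJ)/def2-SVP. The path computed for this step runs through the exo saddle point, though the endo one is lower in energy. Charges are IAO charges and bond orders are Wiberg bond orders in the IAO basis.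

So, where does the transition state lie? The transition state lies at 40% of the stretch of the path in which the bonds change. Keep your eye on the atoms that let go of each other: S5 with C9, and O7 with C4. For C9-S5 and C4-O7, at 40% of the stretch of the path in which the bonds change the electronic energy at B3LYP-D3(BJ)/def2-SVP in the gas phase is 19.4 kcal/mol above the minimum at the reactant end of the path, with C9-S5 at 2.32 Å (bond order 0.41), C4-O7 at 1.96 Å (0.41).

How far have the two breaking bonds come at that saddle point, seen as a pair? The two breaking bonds have made 55% of their change in bond order at the transition state, on average: by that measure (under 40% early, over 60% late) it is central; where it lies on the way, in per cent of the stretch, is another measure.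

How high is the climb to it? The calculation gives a barrier in electronic energy above the minimum at the reactant end of the path at B3LYP-D3(BJ)/def2-SVP in the gas phase that comes to 19.4 kcal/mol. Beside it stands a barrier in electronic energy above the minimum at the reactant end of the path at ωB97M-V/def2-TZVP//B3LYP-D3(BJ)/def2-SVP in the gas phase that comes to 24.8 kcal/mol.

Do C4-O7 and C9-S5 change together, or one after the other? Along the path C4-O7 and C9-S5 change together. The path has a single stage.

Going on along the path, we look once again at C9-S5 and C4-O7, and at 98% of the stretch of the path in which the bonds change the electronic energy at B3LYP-D3(BJ)/def2-SVP in the gas phase is 10.3 kcal/mol above the minimum at the reactant end of the path, with C9-S5 at 2.78 Å (bond order 0.10), C4-O7 at 2.70 Å (0.04).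

At 98% of that stretch the path is not yet at its end: the energy there lies 3.6 kcal/mol above the minimum at the product end of the path. For the whole step, the calculation gives a 6.7 kcal/mol reaction energy in electronic energy between the minima at the two ends of the path at B3LYP-D3(BJ)/def2-SVP in the gas phase.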